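What stands on the reacting atoms of `O=C1CC[N+:6](=[CH2:1])[N-:7]1.COC[CH:9]=[CH2:3]>>COC[C@H:9]1[CH2:1][N:6]2CCC(=O)[N:7]2[CH2:3]1`? C1 is a bare methylene end, doubly bonded to the positively charged N6. N7 carries the negative charge and is bonded to the carbonyl carbon of the five-membered ring. On the alkene, C3 is a terminal methylene and C9 bears the methoxymethyl group.

Which bonds change? C1-C9 forms and N7-C3 forms, while C1-N6 drops to a single bond and C9-C3 drops to a single bond. The step drawn here, read from left to right, is a 1,3-dipolar cycloaddition of an azomethine imine to an alkene.

What barrier should such a pair have? The forecaster reasoned that the unsubstituted methylene would make the dipole a reactive partner. It reasoned that the ether group would be only weakly donating, and that the alkene would be neither strongly activated nor deactivated. The forecaster guessed its barrier from these two points.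

What should the step release? The forecaster reasoned that two pi bonds would become two sigma bonds, and that a charge-separated dipole would collapse into a neutral bicyclic product. It expected a strongly downhill step, with the loss of the dipole's delocalization taking back part of the gain.

How high is the barrier? What follows is electronic energy at ωB97M-V/def2-TZVP on geometries from B3LYP-D3(BJ)/def2-SVP in the gas phase, with each barrier counted from the separated molecules, wherever nothing else is named. On that footing the calculation gives a 9.4 kcal/mol barrier at ωB97M-V/def2-TZVP//B3LYP-D3(BJ)/def2-SVP in the gas phase, in electronic energy, above the separated molecules. The blind forecast of 13.5 kcal/mol for the barrier in electronic energy above the separated molecules at ωB97M-V/def2-TZVP//B3LYP-D3(BJ)/def2-SVP in the gas phase lies 4.1 kcal/mol over the calculated value.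

Does that figure stay put from one kind of energy to the next? Zero-point energy comes in with an 11.5 kcal/mol barrier at ωB97M-V/def2-TZVP//B3LYP-D3(BJ)/def2-SVP in the gas phase, in electronic energy with zero-point energy, above the separated molecules. Enthalpy then brings a 10.7 kcal/mol barrier at ωB97M-V/def2-TZVP//B3LYP-D3(BJ)/def2-SVP in the gas phase, in enthalpy, above the separated molecules. The free energy of activation is the difference in free energy between the saddle point and the reactants, the quantity that enters a rate. The calculation here has a 25.2 kcal/mol barrier at ωB97M-V/def2-TZVP//B3LYP-D3(BJ)/def2-SVP in the gas phase, in free energy (harmonic, 1 atm), above the separated molecules. A new treatment of the low modes gives a 25.4 kcal/mol barrier at ωB97M-V/def2-TZVP//B3LYP-D3(BJ)/def2-SVP in the gas phase, in free energy (low modes after Grimme, 1 atm), above the separated molecules. A change of standard state gives a 23.3 kcal/mol barrier at ωB97M-V/def2-TZVP//B3LYP-D3(BJ)/def2-SVP in the gas phase, in free energy (harmonic, 1 M), above the separated molecules. With both changes in place the figure is a 23.5 kcal/mol barrier at ωB97M-V/def2-TZVP//B3LYP-D3(BJ)/def2-SVP in the gas phase, in free energy (low modes after Grimme, 1 M), above the separated molecules.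

What does the choice of method do on fixed geometries? With the saddle point and the minima on both sides kept as optimised at B3LYP-D3(BJ)/def2-SVP, the barrier in electronic energy above the separated molecules in the gas phase comes to 4.3 kcal/mol at B3LYP-D3(BJ)/def2-SVP, 10.3 kcal/mol at M06-2X/def2-TZVP, 8.3 kcal/mol at ωB97X-D/6-311+G(d,p), 11.0 kcal/mol at ωB97X-D/def2-TZVP and 9.4 kcal/mol at ωB97M-V/def2-TZVP. Taken singly, set against B3LYP-D3(BJ)/def2-SVP, M06-2X/def2-TZVP//B3LYP-D3(BJ)/def2-SVP raises the barrier, counted from the separated molecules, by 6.0 kcal/mol; both barriers are in electronic energy in the gas phase. Likewise, set against B3LYP-D3(BJ)/def2-SVP, ωB97X-D/6-311+G(d,p)//B3LYP-D3(BJ)/def2-SVP raises the barrier, counted from the separated molecules, by 4.0 kcal/mol; both barriers are in electronic energy in the gas phase. And set against B3LYP-D3(BJ)/def2-SVP, ωB97X-D/def2-TZVP//B3LYP-D3(BJ)/def2-SVP raises the barrier, counted from the separated molecules, by 6.7 kcal/mol; both barriers are in electronic energy in the gas phase.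

What does a surrounding medium do? There are four cases. At B3LYP-D3(BJ)/def2-SVP, in electronic energy, a conductor-like polarizable continuum model of acetonitrile in place of the gas phase raises the barrier, counted from the separated molecules, by 5.6 kcal/mol. Next, at B3LYP-D3(BJ)/def2-SVP, in electronic energy, the SMD (solvation model based on density) continuum model of acetonitrile in place of the gas phase raises the barrier, counted from the separated molecules, by 5.0 kcal/mol. Then, at B3LYP-D3(BJ)/def2-SVP, in electronic energy, a conductor-like polarizable continuum model of toluene in place of the gas phase raises the barrier, counted from the separated molecules, by 2.8 kcal/mol. Finally, at B3LYP-D3(BJ)/def2-SVP, in electronic energy, the SMD (solvation model based on density) continuum model of toluene in place of the gas phase raises the barrier, counted from the separated molecules, by 2.4 kcal/mol.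

Where does the step lead? The path ends at a reaction energy of -38.6 kcal/mol at ωB97M-V/def2-TZVP//B3LYP-D3(BJ)/def2-SVP in the gas phase, in electronic energy, between the minima at the two ends of the path. The same path shows a reaction energy of -34.2 kcal/mol at B3LYP-D3(BJ)/def2-SVP in the gas phase, in electronic energy, between the minima at the two ends of the path. The separate molecules give a reaction energy of -46.6 kcal/mol at ωB97M-V/def2-TZVP//B3LYP-D3(BJ)/def2-SVP in the gas phase, in electronic energy, between the separate, relaxed molecules of the two sides. The blind forecast of -40.0 kcal/mol for the reaction energy in electronic energy between the separate, relaxed molecules of the two sides at ωB97M-V/def2-TZVP//B3LYP-D3(BJ)/def2-SVP in the gas phase lies 6.6 kcal/mol over the calculated value.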